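Question: for the rearrangement `C[C:9](N)([C:1](N)=[CH2:3])[NH2:8]>>C[C:9]1(N)[CH2:3][C:1]1(N)[NH2:8]`, what did a forecaster who saw only the structures say about the barrier, the two forming bonds and the place of the transition state, and what does the calculation give for each item?

The forecaster could see the drawn reactant `[CH2:3]=[C:1](N)[C:9](C)(N)[NH2:8]` and the drawn product `C[C:9]1(N)[CH2:3][C:1]1(N)[NH2:8]`, the bonds that change, and the method to be used. It could see no energy, no distance and no bond order. The drawings show this much. C1 carries an amino group, is doubly bonded to the terminal methylene carbon C3, and is joined to C9. C9 is a saturated carbon with a methyl group and two amino groups, one of them N8. In the product N8 sits on C1, and C9 is bonded to C3, so a three-membered carbon ring has closed. Read by bonds: C9-N8 breaks, C1-N8 forms, C9-C3 forms, and C1-C3 drops to a single bond.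

The forecaster pictured N8 bridging C9 and C1 while C3 swings toward C9. The forecaster reasoned that the amino groups would help the departing nitrogen and the carbon it leaves, but it thought the geometry awkward. The forecaster argued that a small ring is paid for in energy, so it expected the transition state to lie late and to look like the product. On that picture the nitrogen should be almost handed over, and the ring bond should be a good way toward closing. The forecaster judged that three bonds reorganising in one step would make the barrier high. For the distances it guessed a bridging C1-N8 contact still stretched beyond a normal bond, and it expected a C9-C3 separation only somewhat greater than that.

Now the optimised saddle point, where the reacting atoms C9, N8, C1 and C3 form a ring of four atoms. The ring-closing contact comes out as C9-C3 at 2.44 Å at the transition state. The forecast of 2.05 Å for C9-C3 is 0.39 Å shorter than the calculated value. For reference, the finished ring bond is C9-C3 at 1.53 Å at the product end of the path. The migrating nitrogen is found with C1-N8 at 1.77 Å at the transition state. On that distance, the forecast of 1.95 Å for C1-N8 is 0.18 Å longer than the calculated value. The bond that N8 is leaving stands as C9-N8 at 2.34 Å, against C9-N8 at 1.49 Å at the reactant end of the path.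

How far has each bond come? A convention is needed: bond orders are Wiberg bond orders in the IAO basis and charges are IAO charges. On this measure C9-N8 has covered 84% of the way to its product bond order at the transition state, and C1-N8 has covered 52% of the way to its product bond order. For the ring bond, C9-C3 has covered 4% of the way to its product bond order. Over the set, the three forming and breaking bonds have made 47% of their change in bond order on average. As to where the saddle point lies, the blind forecast that the transition state would be late does not hold: the transition state is central.

The energy remains, and it also needs its convention: energies are given in electronic energy at B3LYP-D3(BJ)/def2-SVP in the gas phase, unless something else is named, and a barrier is counted from the minimum at the reactant end of the path. The climb from `C=C(N)C(C)(N)N` to the saddle point is a barrier of 68.6 kcal/mol in electronic energy above the minimum at the reactant end of the path at B3LYP-D3(BJ)/def2-SVP in the gas phase. The blind forecast of 58.0 kcal/mol for the barrier in electronic energy above the minimum at the reactant end of the path at B3LYP-D3(BJ)/def2-SVP in the gas phase lies 10.6 kcal/mol under the calculated value.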